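Notes on one step, so I can find it again: `C1CC1[N+:7](=[CH2:3])[O-:2].C/[N:6]=[CH:5]/CC(F)(F)F>>C[N:6]1[O:2][N:7](C2CC2)[CH2:3][C@@H:5]1CC(F)(F)F`.

Start with what hangs on the reacting atoms. In `[CH2:3]=[N+:7]([O-:2])C1CC1`, N7 carries the formal plus charge and has three neighbours: O2 with the formal minus charge, the methylene end C3 through a double bond, and a cyclopropyl ring. That three-membered ring is still attached to N7 on the right of the arrow. In `C/[N:6]=[CH:5]/CC(F)(F)F`, N6 carries a methyl group and a double bond to C5. C5 carries one hydrogen and a methylene, and that methylene carries the trifluoromethyl group. The trifluoromethyl group is therefore one carbon away from C5.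

Reading across the arrow, two bonds form: C3-C5 and O2-N6. C3-N7 drops to a single bond, and C5-N6 drops to a single bond. The five atoms C3, C5, N6, O2 and N7 make up a five-membered ring in `C[N:6]1[O:2][N:7](C2CC2)[CH2:3][C@@H:5]1CC(F)(F)F`, where O2 is bonded to both N6 and N7.

The step drawn here, read from left to right, is a 1,3-dipolar cycloaddition of a nitrone to an imine. This way round is one of two ways in which these two partners could add; calculation alone does not settle which way such partners take in an experiment.

The saddle point and the minima on both sides were optimised at B3LYP-D3(BJ)/def2-SVP in gas phase, and every other level here is a single point on those same geometries. The saddle point has the exo shape, with the methyl group on N6 pointing away from N7, the dipole's middle atom. Open for me: how high is the saddle point above the separated molecules? What does each of the other levels do to that barrier? And how do the two sides of the arrow compare?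

Unless something else is named, an energy here is an electronic energy at B3LYP-D3(BJ)/def2-SVP in the gas phase and a barrier is counted from the separated molecules.

I take the other levels by name: one functional with its one basis set, then the second functional with each of its two basis sets. Set against B3LYP-D3(BJ)/def2-SVP, M06-2X/def2-TZVP//B3LYP-D3(BJ)/def2-SVP raises the barrier, counted from the separated molecules, by 9.2 kcal/mol; both barriers are in electronic energy in the gas phase. Next, set against B3LYP-D3(BJ)/def2-SVP, ωB97X-D/6-311+G(d,p)//B3LYP-D3(BJ)/def2-SVP raises the barrier, counted from the separated molecules, by 5.5 kcal/mol; both barriers are in electronic energy in the gas phase. Last, set against B3LYP-D3(BJ)/def2-SVP, ωB97X-D/def2-TZVP//B3LYP-D3(BJ)/def2-SVP raises the barrier, counted from the separated molecules, by 8.1 kcal/mol; both barriers are in electronic energy in the gas phase.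

With the shifts noted, now the barriers themselves, in the same order of levels, behind the geometry's own. With the saddle point and the minima on both sides kept as optimised at B3LYP-D3(BJ)/def2-SVP, the barrier in electronic energy above the separated molecules in the gas phase comes to 13.2 kcal/mol at B3LYP-D3(BJ)/def2-SVP, 22.4 kcal/mol at M06-2X/def2-TZVP, 18.7 kcal/mol at ωB97X-D/6-311+G(d,p) and 21.3 kcal/mol at ωB97X-D/def2-TZVP.

Then the two sides of the arrow, the two molecules on the left and the ring on the right. The step carries a 1.2 kcal/mol reaction energy at B3LYP-D3(BJ)/def2-SVP in the gas phase, in electronic energy, between the separate, relaxed molecules of the two sides. Next comes a 0.5 kcal/mol reaction energy at M06-2X/def2-TZVP//B3LYP-D3(BJ)/def2-SVP in the gas phase, in electronic energy, between the separate, relaxed molecules of the two sides. Then comes a -0.3 kcal/mol reaction energy at ωB97X-D/6-311+G(d,p)//B3LYP-D3(BJ)/def2-SVP in the gas phase, in electronic energy, between the separate, relaxed molecules of the two sides. The last entry in my notes is a 1.3 kcal/mol reaction energy at ωB97X-D/def2-TZVP//B3LYP-D3(BJ)/def2-SVP in the gas phase, in electronic energy, between the separate, relaxed molecules of the two sides.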